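Notes to self, start from the drawing: `CS[C:3](=[S:2])[O:5][C@@H:9](C(C)(C)C)[CH3:4]>>CS[C:3]([SH:2])=[O:5].CC(C)(C)[CH:9]=[CH2:4]`. C9 carries the tert-butyl group and O5, and its other neighbour is C4, a methyl carbon. C3 carries O5, the doubly bonded S2 and a methylthio group. As drawn, from left to right, this step is a Chugaev elimination.

H4 goes from C4 to S2: H4-S2 forms, H4-C4 breaks, and C9-O5 breaks. In the drawn products C3-S2 drops to a single bond, while O5-C3 and C4-C9 each rise to a double bond. The reacting atoms S2, C3, O5, C9, C4 and H4 form a ring of six atoms at the transition state.

How high should that be from the structures alone? The forecaster reasoned that taking a primary hydrogen from the methyl group would make the barrier harder to climb. It thought a terminal alkene would give the transition state less stabilisation than a more substituted one. It reasoned that the tert-butyl group on C9 should help C9-O5 break.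

The forecaster judged the exchange of a carbon-sulfur pi bond for a carbon-oxygen pi bond to be a clear gain. It expected the new carbon-carbon pi bond and sulfur-hydrogen bond to balance the lost carbon-oxygen and carbon-hydrogen bonds. It concluded that the step should be downhill in electronic energy.

Convention first: barriers are counted from the reactant at its lowest located minimum; unless something else is named they are given in electronic energy, in the gas phase, at ωB97M-V/def2-TZVP//B3LYP-D3(BJ)/def2-SVP. For the bare climb, the calculation gives a barrier in electronic energy above the reactant at its lowest located minimum at ωB97M-V/def2-TZVP//B3LYP-D3(BJ)/def2-SVP in the gas phase that comes to 37.5 kcal/mol. On the height of the saddle point: the blind forecast of 38.0 kcal/mol for the barrier in electronic energy above the reactant at its lowest located minimum at ωB97M-V/def2-TZVP//B3LYP-D3(BJ)/def2-SVP in the gas phase came out 0.5 kcal/mol too high, which counts as a hit.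

Now the kinds of energy, one at a time. Zero-point energy is the vibrational energy a molecule keeps even in its lowest vibrational state. With that term in place, the count stands at a barrier in electronic energy with zero-point energy above the reactant at its lowest located minimum at ωB97M-V/def2-TZVP//B3LYP-D3(BJ)/def2-SVP in the gas phase that comes to 33.3 kcal/mol. Next comes a barrier in enthalpy above the reactant at its lowest located minimum at ωB97M-V/def2-TZVP//B3LYP-D3(BJ)/def2-SVP in the gas phase that comes to 33.4 kcal/mol. The step then has a barrier in free energy (harmonic, 1 atm) above the reactant at its lowest located minimum at ωB97M-V/def2-TZVP//B3LYP-D3(BJ)/def2-SVP in the gas phase that comes to 33.1 kcal/mol. Going from electronic energy to free energy (harmonic, 1 atm) at B3LYP-D3(BJ)/def2-SVP in the gas phase lowers the barrier, counted from the reactant at its lowest located minimum, by 4.4 kcal/mol. The low-mode treatment gives a barrier in free energy (low modes after Grimme, 1 atm) above the reactant at its lowest located minimum at ωB97M-V/def2-TZVP//B3LYP-D3(BJ)/def2-SVP in the gas phase that comes to 33.2 kcal/mol. The standard state is the next switch, and it gives a barrier in free energy (harmonic, 1 M) above the reactant at its lowest located minimum at ωB97M-V/def2-TZVP//B3LYP-D3(BJ)/def2-SVP in the gas phase that comes to 33.1 kcal/mol. Both switches at once give a barrier in free energy (low modes after Grimme, 1 M) above the reactant at its lowest located minimum at ωB97M-V/def2-TZVP//B3LYP-D3(BJ)/def2-SVP in the gas phase that comes to 33.2 kcal/mol.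

From where is the climb counted? The path has a starting point of its own, and the calculation has a barrier in electronic energy above the minimum at the reactant end of the path at ωB97M-V/def2-TZVP//B3LYP-D3(BJ)/def2-SVP in the gas phase that comes to 33.6 kcal/mol.

Now where the step leads. The path shows a reaction energy of 5.1 kcal/mol in electronic energy between the minima at the two ends of the path at B3LYP-D3(BJ)/def2-SVP in the gas phase. The step carries a reaction energy of 4.7 kcal/mol in electronic energy between the minima at the two ends of the path at ωB97M-V/def2-TZVP//B3LYP-D3(BJ)/def2-SVP in the gas phase. The calculation closes on a reaction energy of 12.0 kcal/mol in electronic energy between the separate, relaxed molecules of the two sides at ωB97M-V/def2-TZVP//B3LYP-D3(BJ)/def2-SVP in the gas phase. The blind forecast of -4.0 kcal/mol for the reaction energy in electronic energy between the separate, relaxed molecules of the two sides at ωB97M-V/def2-TZVP//B3LYP-D3(BJ)/def2-SVP in the gas phase came out 16.0 kcal/mol too low.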